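The forecaster's first thought started from the drawing alone: `C[S:5]C.Fc1ccc([CH2:8][Br:1])cc1>>C[S+:5](C)[CH2:8]c1ccc(F)cc1.[Br-:1]`.

As drawn, from left to right, this step is a bimolecular alkylation of a sulfide by an alkyl halide to a sulfonium salt.

Partner A is `C[S:5]C`, which bears S5, and partner B is `Fc1ccc([CH2:8][Br:1])cc1`, which bears Br1 and C8. S5 bears two methyl groups. C8 is a methylene carbon between Br1 and the ring, and the fluorine stands para to it. S5-C8 forms and C8-Br1 breaks.

The forecaster pictured the lone pair of S5 arriving opposite the departing bromine. It expected the two hydrogens and the ring on C8 to flatten toward a trigonal arrangement. The forecaster reasoned that the ring should lower the barrier relative to a simple alkyl bromide, and it judged the fluorine nearly neutral in its net effect. Bromide should leave well, and the continuum should strongly stabilise the developing charge separation. The forecaster judged partner A somewhat less reactive than a tertiary amine, and it expected a barrier a little above what an amine would give. The forecaster reasoned that charge would build along the path, and it expected the transition state near the middle of the path. The forecaster thought the size of sulfur would keep S5-C8 long at the transition state, and it expected C8-Br1 to be stretched beyond its normal length to a similar distance. The forecaster concluded with one barrier figure, one length for each of the two bonds and a central transition state.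

The calculation sets the terms of the comparison. The level is ωB97M-V/def2-TZVP//B3LYP-D3(BJ)/ma-def2-SVP (with p functions on hydrogen) in a conductor-like polarizable continuum model of acetonitrile and the energies are given in electronic energy, unless something else is named; a barrier is counted from the separated molecules; the geometries were optimised in that medium too. The path has a single stage.

Geometry comes first. The breaking bond starts from a C8-Br1 distance of 2.02 Å at the reactant end of the path. The optimised saddle point has a C8-Br1 distance of 2.61 Å at the transition state. The forecast of 2.47 Å for C8-Br1 is 0.14 Å shorter than the calculated value and counts as a hit. On the sulfur side, the same structure shows an S5-C8 distance of 2.69 Å. The forecast of 2.52 Å for S5-C8 is 0.17 Å shorter than the calculated value. The new bond ends with an S5-C8 distance of 1.85 Å at the product end of the path. The three reacting atoms at the saddle point make an angle S5-C8-Br1 of 160° at the transition state.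

How high is the step? On the geometries optimised at B3LYP-D3(BJ)/ma-def2-SVP (with p functions on hydrogen), the saddle point's and those of the minima on both sides, the barrier in electronic energy above the separated molecules in a conductor-like polarizable continuum model of acetonitrile comes to 3.5 kcal/mol at B3LYP-D3(BJ)/ma-def2-SVP (with p functions on hydrogen), 4.3 kcal/mol at B3LYP-D3(BJ)/def2-TZVP, 12.5 kcal/mol at M06-2X/def2-TZVP, 12.0 kcal/mol at ωB97X-D/def2-TZVP and 12.3 kcal/mol at ωB97M-V/def2-TZVP. The blind forecast of 17.0 kcal/mol for the barrier in electronic energy above the separated molecules at ωB97M-V/def2-TZVP//B3LYP-D3(BJ)/ma-def2-SVP (with p functions on hydrogen) in a conductor-like polarizable continuum model of acetonitrile lies 4.7 kcal/mol over the calculated value. For the overall step, the calculation reports a -8.4 kcal/mol reaction energy in electronic energy between the separate, relaxed molecules of the two sides at ωB97M-V/def2-TZVP//B3LYP-D3(BJ)/ma-def2-SVP (with p functions on hydrogen) in a conductor-like polarizable continuum model of acetonitrile.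

Bringing the two molecules into their saddle-point shapes has a price: the electronic distortion energy of partner B at B3LYP-D3(BJ)/ma-def2-SVP (with p functions on hydrogen) in a conductor-like polarizable continuum model of acetonitrile, 13.7 kcal/mol, is larger than that of partner A, 0.1 kcal/mol. Next comes an electronic interaction energy of -10.4 kcal/mol between the two distorted partners at the transition state at B3LYP-D3(BJ)/ma-def2-SVP (with p functions on hydrogen) in a conductor-like polarizable continuum model of acetonitrile. Among the frontier orbitals, the gap from the HOMO of partner B to the LUMO of partner A at B3LYP-D3(BJ)/ma-def2-SVP (with p functions on hydrogen), 7.4 eV, is larger than the gap from the HOMO of partner A to the LUMO of partner B at B3LYP-D3(BJ)/ma-def2-SVP (with p functions on hydrogen), 4.7 eV.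

The remaining question concerns the electrons and the bonds. By bond order is meant the Wiberg bond order in the IAO basis, by charge the IAO charge, at B3LYP-D3(BJ)/ma-def2-SVP (with p functions on hydrogen). Charge passes between the molecules: partner A has given up 0.25 e of charge at the transition state, and partner B has taken up 0.25 e of charge at the transition state. The leaving atom goes from a charge of -0.16 e on Br1 at the reactant end of the path to a charge of -0.67 e on Br1 at the transition state. The sulfur goes from a charge of 0.04 e on S5 at the reactant end of the path to a charge of 0.23 e on S5 at the transition state.

The saddle point carries S5-C8 with a bond order of 0.26 and C8-Br1 with a bond order of 0.38. S5-C8 has covered 28% of the way to its product bond order, and C8-Br1 has covered 59% of the way to its product bond order. The two forming and breaking bonds have made 44% of their change in bond order on average. The blind forecast that the transition state would be central holds: the transition state is central.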